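Notes to self on the hydroxymethyl shift, forecast against calculation.

The forecaster thought of this at once as a shift of a saturated carbon from one atom to its neighbour. The reactant is `[H]/N=[C:6](/[N:8]=[N:2]/C)[CH2:7]O` and the product is `[H]/N=[C-:6]/[N+:8](=[N:2]/C)[CH2:7]O`. As drawn, C7 carries the hydroxyl group and sits on C6, the carbon that also bears the imine nitrogen and N8. In the step the C7-C6 bond breaks and the C7-N8 bond forms. The product is drawn with a formal negative charge on C6 and a formal positive charge on N8, and N8 is still joined to N2, which bears the methyl group.

Now the reasoning behind the guesses. The forecaster pictured C7 bridging C6 and N8 on its way across. It reasoned that the electrons of the breaking bond would stay on C6, and that N8 would take on positive charge as it picks up a substituent. The forecaster judged the charge-separated product to be poorly stabilised, on the mistaken premise that the negative charge could spread only onto one imine nitrogen; ordinary resonance would place it on N2 instead. It thought that the neighbouring nitrogen would offer nothing to the positive centre. The forecaster argued that the migrating carbon has no pi system or lone pair of its own that could help it bridge the two centres. It reasoned that an alkyl-type shift onto a neutral nitrogen should be intrinsically costly, so a high barrier was expected. The forecaster concluded that the transition state would look like the product and so would be late. It expected the old bond to be largely broken there, and it expected the new bond to be substantially formed. The new bond should then be the shorter of the two, because the forecaster thought the charge separation would be compensated only once C7 is almost attached to N8.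

On to the computed geometry. For reference, the optimised structures have C7-C6 measuring 1.52 Å at the reactant end of the path and C7-N8 measuring 1.52 Å at the product end of the path. At the saddle point the new contact appears as C7-N8 measuring 2.21 Å at the transition state. On that distance, the forecast of 1.85 Å for C7-N8 came out 0.36 Å too short. The bond being given up comes out as C7-C6 measuring 2.33 Å. The forecast of 2.05 Å for C7-C6 came out 0.28 Å too short. The saddle point has a single imaginary frequency of 261i cm-1; within that mode, C7-N8 makes up 47% of the stretching of the two forming and breaking bonds in the imaginary mode and C7-C6 makes up 53% of the stretching of the two forming and breaking bonds in the imaginary mode.

Next, how much bonding is left around C7. A convention to fix beforehand: charges are IAO charges and bond orders are Wiberg bond orders in the IAO basis, at B3LYP-D3(BJ)/def2-SVP. The calculation finds a C7-N8 bond order of 0.25 at the transition state and a C7-C6 bond order of 0.15. The neighbouring nitrogen-nitrogen link shows an N8-N2 bond order of 1.39. Expressed as progress, C7-C6 has made 86% of its change in bond order, while C7-N8 has made 27% of its change in bond order. Along the path C7-N8 lags behind C7-C6, and along the path the bonds change in one stage. Averaged over both, the two forming and breaking bonds have made 56% of their change in bond order on average at the transition state. As for where the saddle point lies on the path, the blind forecast that the transition state would be late does not hold: this is a central transition state.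

Charges, each next to its reactant value. On the nitrogen that receives C7 there is N8 with a charge of -0.14 e at the reactant end of the path and N8 with a charge of 0.01 e at the transition state. The carbon left by C7 appears as C6 with a charge of 0.24 e at the reactant end of the path and C6 with a charge of 0.24 e at the transition state. The migrating carbon itself is C7 with a charge of -0.07 e at the reactant end of the path and C7 with a charge of -0.04 e at the transition state.

Last, the energies. The convention: what follows is electronic energy at M06-2X/def2-TZVP on geometries from B3LYP-D3(BJ)/def2-SVP in the gas phase wherever nothing else is named, with each barrier counted from the minimum at the reactant end of the path. Between the two end points the computed result is a reaction energy of 48.1 kcal/mol in electronic energy between the minima at the two ends of the path at M06-2X/def2-TZVP//B3LYP-D3(BJ)/def2-SVP in the gas phase. The climb to the saddle point comes out as a 76.4 kcal/mol barrier in electronic energy above the minimum at the reactant end of the path at M06-2X/def2-TZVP//B3LYP-D3(BJ)/def2-SVP in the gas phase. For the height, the blind forecast of 56.0 kcal/mol for the barrier in electronic energy above the minimum at the reactant end of the path at M06-2X/def2-TZVP//B3LYP-D3(BJ)/def2-SVP in the gas phase came out 20.4 kcal/mol too low.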